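`C[c:8]1[n:10][n:1][cH:3][n:5][n:6]1.CN(C)[CH:2]=[CH2:4]`

A methyl group sits on C8 of the six-membered ring of `C[c:8]1[n:10][n:1][cH:3][n:5][n:6]1` and a hydrogen on C3. Each of these carbons has two ring nitrogens as neighbours: N6 and N10 at C8, N1 and N5 at C3. In `[CH2:4]=[CH:2]N(C)C` a dimethylamino group sits on C2, and C4 is a methylene end.

The step drawn here, read from left to right, is a Diels-Alder reaction of an azine with an alkene.

Which bonds change? C8-C4 and C3-C2 form, C4-C2 drops to a single bond, and N10-N1 and N6-N5 each rise to a double bond.

What would one expect from these structures? The dimethylamino group should push density onto C4, while the four ring nitrogens should drain density from C3 and C8. C4 would then attack the ring like a nucleophile. The forecaster reasoned that this polarization would lower the barrier, and it thought that the methyl group on C8 would slightly temper the electrophilicity of that carbon. The barrier should also feel the absence of any solvent to stabilise the charge separation. For the whole step, the forecaster reasoned that sacrificing the ring's stabilisation would cost relatively little. It reasoned that two new carbon-carbon sigma bonds and relief of nitrogen lone-pair repulsion would outweigh that cost, and it expected a clearly exothermic step.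

How high is the crossing? For everything that comes next, unless something else is named, an energy here is an electronic energy at ωB97M-V/def2-TZVP on geometries from B3LYP-D3(BJ)/def2-SVP in the gas phase, and a barrier is counted from the separated molecules. The calculation arrives at a barrier in electronic energy above the separated molecules at ωB97M-V/def2-TZVP//B3LYP-D3(BJ)/def2-SVP in the gas phase that comes to 10.1 kcal/mol. The blind forecast of 13.0 kcal/mol for the barrier in electronic energy above the separated molecules at ωB97M-V/def2-TZVP//B3LYP-D3(BJ)/def2-SVP in the gas phase came out 2.9 kcal/mol too high.

And the product side? The step to `CN(C)[C@H]1C[C@]2(C)N=N[C@H]1N=N2` has a reaction energy of -19.8 kcal/mol in electronic energy between the separate, relaxed molecules of the two sides at ωB97M-V/def2-TZVP//B3LYP-D3(BJ)/def2-SVP in the gas phase. The blind forecast of -29.0 kcal/mol for the reaction energy in electronic energy between the separate, relaxed molecules of the two sides at ωB97M-V/def2-TZVP//B3LYP-D3(BJ)/def2-SVP in the gas phase came out 9.2 kcal/mol too low.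

What does the same saddle point cost in other kinds of energy? The first stop is a barrier in electronic energy with zero-point energy above the separated molecules at ωB97M-V/def2-TZVP//B3LYP-D3(BJ)/def2-SVP in the gas phase that comes to 12.2 kcal/mol. Next comes a barrier in enthalpy above the separated molecules at ωB97M-V/def2-TZVP//B3LYP-D3(BJ)/def2-SVP in the gas phase that comes to 11.3 kcal/mol. The free energy appears as a barrier in free energy (harmonic, 1 atm) above the separated molecules at ωB97M-V/def2-TZVP//B3LYP-D3(BJ)/def2-SVP in the gas phase that comes to 25.9 kcal/mol. With the low modes treated separately, the figure is a barrier in free energy (low modes after Grimme, 1 atm) above the separated molecules at ωB97M-V/def2-TZVP//B3LYP-D3(BJ)/def2-SVP in the gas phase that comes to 26.2 kcal/mol.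

The standard state of a free energy says at which pressure or concentration each molecule is taken, a gas pressure for a gas and a set concentration for a dissolved species. On the concentration footing, the calculation has a barrier in free energy (harmonic, 1 M) above the separated molecules at ωB97M-V/def2-TZVP//B3LYP-D3(BJ)/def2-SVP in the gas phase that comes to 24.0 kcal/mol. The low-mode treatment on that footing gives a barrier in free energy (low modes after Grimme, 1 M) above the separated molecules at ωB97M-V/def2-TZVP//B3LYP-D3(BJ)/def2-SVP in the gas phase that comes to 24.3 kcal/mol.

What happens when only the level of theory changes? With the saddle point and the minima on both sides kept as optimised at B3LYP-D3(BJ)/def2-SVP, the barrier in electronic energy above the separated molecules in the gas phase comes to 4.1 kcal/mol at B3LYP-D3(BJ)/def2-SVP, 13.6 kcal/mol at B3LYP/6-31G(d), 8.2 kcal/mol at B3LYP-D3(BJ)/def2-TZVP, 9.5 kcal/mol at M06-2X/def2-TZVP and 10.1 kcal/mol at ωB97M-V/def2-TZVP. Set against the geometry's own level, going from B3LYP-D3(BJ)/def2-SVP to B3LYP/6-31G(d)//B3LYP-D3(BJ)/def2-SVP, in electronic energy in the gas phase, raises the barrier, counted from the separated molecules, by 9.5 kcal/mol. Going from B3LYP-D3(BJ)/def2-SVP to B3LYP-D3(BJ)/def2-TZVP//B3LYP-D3(BJ)/def2-SVP, in electronic energy in the gas phase, raises the barrier, counted from the separated molecules, by 4.1 kcal/mol. Going from B3LYP-D3(BJ)/def2-SVP to M06-2X/def2-TZVP//B3LYP-D3(BJ)/def2-SVP, in electronic energy in the gas phase, raises the barrier, counted from the separated molecules, by 5.4 kcal/mol.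

Last, what do the continuum solvents do to the crossing? Going from the gas phase to a conductor-like polarizable continuum model of acetonitrile at B3LYP-D3(BJ)/def2-SVP, in electronic energy, lowers the barrier, counted from the separated molecules, by 3.7 kcal/mol, and going from the gas phase to the SMD (solvation model based on density) continuum model of acetonitrile at B3LYP-D3(BJ)/def2-SVP, in electronic energy, lowers the barrier, counted from the separated molecules, by 2.3 kcal/mol. Going from the gas phase to a conductor-like polarizable continuum model of toluene at B3LYP-D3(BJ)/def2-SVP, in electronic energy, lowers the barrier, counted from the separated molecules, by 1.7 kcal/mol, and going from the gas phase to the SMD (solvation model based on density) continuum model of toluene at B3LYP-D3(BJ)/def2-SVP, in electronic energy, moves the barrier, counted from the separated molecules, by 0.7 kcal/mol, which counts as about the same.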